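The bonds at stake stand in the drawn reaction `F[Si:4](F)(F)[CH2:2]/[CH:1]=[CH:3]/c1ccc(Br)cc1>>F[Si:4](F)(F)[C@H:3](c1ccc(Br)cc1)[CH:1]=[CH2:2]`: Si4-C3 forms and Si4-C2 breaks. As drawn, from left to right, this step is a 1,3-silyl shift of an allylsilane. Silicon Si4 carries three fluorines on both sides of the arrow. On the left it is attached to the methylene carbon C2, which is joined to C1, and C1 is doubly bonded to C3, the carbon that bears the bromophenyl ring. On the right Si4 stands on C3, which now carries Si4, the ring, one hydrogen and C1. C1-C3 drops to a single bond, and C2-C1 rises to a double bond, which leaves a vinyl group on C3. The ring and its bromine are the same on both sides.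

The drawing leaves two questions open. How high is the saddle point between these two minima? And how far does that number differ from one level of theory to another? The saddle point and the minima on both sides were optimised at B3LYP-D3(BJ)/def2-SVP, and each further level below is a single point on those structures. The setting, unless another is named: electronic energy, B3LYP-D3(BJ)/def2-SVP, the gas phase; a barrier is measured from the reactant at its lowest located minimum. Reaching the saddle point takes a barrier of 47.2 kcal/mol in electronic energy above the reactant at its lowest located minimum at B3LYP-D3(BJ)/def2-SVP in the gas phase. The two minima are set apart by a 6.0 kcal/mol reaction energy in electronic energy between the reactant and the product, each at its lowest located minimum at B3LYP-D3(BJ)/def2-SVP in the gas phase.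

What do the same structures give elsewhere? The next level, B3LYP/6-31G(d), carries the same functional name as the geometry's own level and another basis set. Its single point comes to a barrier of 50.5 kcal/mol in electronic energy above the reactant at its lowest located minimum at B3LYP/6-31G(d)//B3LYP-D3(BJ)/def2-SVP in the gas phase. For the two minima, the calculation gives an 8.3 kcal/mol reaction energy in electronic energy between the reactant and the product, each at its lowest located minimum at B3LYP/6-31G(d)//B3LYP-D3(BJ)/def2-SVP in the gas phase. With B3LYP-D3(BJ)/def2-SVP as the reference, B3LYP/6-31G(d)//B3LYP-D3(BJ)/def2-SVP gives a barrier, counted from the reactant at its lowest located minimum, that is 3.3 kcal/mol higher, in electronic energy in the gas phase.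

Now a different functional name on the basis set of the geometry's own level: PBE0-D3(BJ)/def2-SVP. The saddle point stands at a barrier of 43.7 kcal/mol in electronic energy above the reactant at its lowest located minimum at PBE0-D3(BJ)/def2-SVP//B3LYP-D3(BJ)/def2-SVP in the gas phase. Between the minima lies a 6.4 kcal/mol reaction energy in electronic energy between the reactant and the product, each at its lowest located minimum at PBE0-D3(BJ)/def2-SVP//B3LYP-D3(BJ)/def2-SVP in the gas phase. With B3LYP-D3(BJ)/def2-SVP as the reference, PBE0-D3(BJ)/def2-SVP//B3LYP-D3(BJ)/def2-SVP gives a barrier, counted from the reactant at its lowest located minimum, that is 3.5 kcal/mol lower, in electronic energy in the gas phase.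

The last level changes both names, functional and basis set, and its single point yields a barrier of 47.6 kcal/mol in electronic energy above the reactant at its lowest located minimum at ωB97M-V/def2-TZVP//B3LYP-D3(BJ)/def2-SVP in the gas phase. The minima on the two sides are set apart by a 5.5 kcal/mol reaction energy in electronic energy between the reactant and the product, each at its lowest located minimum at ωB97M-V/def2-TZVP//B3LYP-D3(BJ)/def2-SVP in the gas phase. With B3LYP-D3(BJ)/def2-SVP as the reference, ωB97M-V/def2-TZVP//B3LYP-D3(BJ)/def2-SVP moves the barrier, counted from the reactant at its lowest located minimum, by no more than 0.4 kcal/mol, which counts as about the same, in electronic energy in the gas phase.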